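`O=[C:1]=[CH:2]Br.COc1ccccc1[CH:6]=[O:7]>>COc1ccccc1[C@H:6]1[C@@H:2](Br)[C:1](=O)[O:7]1`

`C[CH:2]=[C:1]=O.COc1ccccc1[CH:6]=[O:7]>>COc1ccccc1[C@@H:6]1[C@H:2](C)[C:1](=O)[O:7]1`

The two reactions drawn here belong to one class: read from left to right, each is a [2+2] cycloaddition of a ketene with a carbonyl compound to a beta-lactone.

Same in both: the aldehyde partner and the bond changes. That partner, `COc1ccccc1[CH:6]=[O:7]`, is an aromatic aldehyde: a benzene ring carrying the aldehyde carbon C6, with a methoxy group on the neighbouring ring carbon. C6 is double-bonded to O7 and holds one hydrogen. The ketene is a cumulated chain: a terminal oxygen, the central carbon C1, then C2, which holds one hydrogen and one further group.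

Two bonds form in each reaction: C2-C6 and C1-O7. Nothing breaks outright. C2-C1 drops to a single bond, and C6-O7 drops to a single bond. The terminal oxygen stays on C1 as the carbonyl oxygen of the product.

The one group changed is the one on C2: bromine in the bromo member, `O=C=CBr`, and a methyl group in the methyl member, `CC=C=O`. It sits directly on a reacting atom, one that forms a new bond to C6.

Each product is a four-membered lactone with one ring oxygen. Going round the ring: C1, C2, C6, O7, back to C1. C2 carries the bromine or the methyl group, and C6 carries the aromatic ring with its methoxy group: `COc1ccccc1[C@@H]1OC(=O)[C@@H]1Br` for the bromo member, `COc1ccccc1[C@H]1OC(=O)[C@H]1C` for the methyl member.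

All barriers here are electronic energies in the gas phase; the geometries come from B3LYP-D3(BJ)/def2-SVP for both levels; the two barriers have one kind of zero: the separated molecules; no lower barrier is named where the two lie within 1.0 kcal/mol.

For the bromo member the barrier at M06-2X/def2-TZVP is 18.1 kcal/mol, for the methyl member it is 23.3 kcal/mol; the gap is 5.2 kcal/mol, and the lower barrier is the bromo member's.

The bromo member's barrier stands at 17.9 kcal/mol and the methyl member's at 23.0 kcal/mol at ωB97M-V/def2-TZVP: the bromo member has the lower one, by 5.1 kcal/mol.

The bromo member's barrier moves by -0.2 kcal/mol from M06-2X/def2-TZVP to ωB97M-V/def2-TZVP, the methyl member's by -0.3 kcal/mol; taken as the methyl member's barrier less the bromo member's, the gap is +5.2 kcal/mol at M06-2X/def2-TZVP and +5.1 kcal/mol at ωB97M-V/def2-TZVP, a move of 0.1 kcal/mol.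

Over 461 counted pairs, made of 357 reactions of this class, a barrier's move has a median size of 1.0 kcal/mol, a gap's move one of 0.2 kcal/mol, and eight of ten gaps move by no more than 0.6 kcal/mol; where the gap is called at M06-2X/def2-TZVP, in 335 pairs, the order holds at ωB97M-V/def2-TZVP in 322, turns in none and is too close to call in 13; this pair is one of those counted.

Should a further pair of this class come up, take the gap at M06-2X/def2-TZVP as the estimate of the gap at ωB97M-V/def2-TZVP, usually to within 0.6 kcal/mol; the barriers themselves move at least twice as far: 1.0 kcal/mol in the median against 0.2 kcal/mol; what is counted is how the change of level carries through a pair, not the error of either level.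

With 0.1 kcal/mol, the move of this pair's gap lies within the 0.6 kcal/mol that eight of ten keep; and the order stands: the lower barrier is the bromo member's at M06-2X/def2-TZVP and at ωB97M-V/def2-TZVP.

How often such an estimate holds was counted on some computed cases of the class; for further cases it may hold less often.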